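Take a look at the drawing, and start with the groups on and next to the reacting atoms: `C[N+:5](=[CH2:9])[CH2-:3].Fc1cccc([C:6]#[CH:8])c1>>C[N:5]1[CH2:9][CH:8]=[C:6](c2cccc(F)c2)[CH2:3]1`. As drawn, from left to right, this step is a 1,3-dipolar cycloaddition of an azomethine ylide to an alkyne. What do you find on the ylide? N5 carries a methyl group and a formal positive charge, and it stands between two methylene carbons: C9, joined to it by a double bond, and C3, joined to it by a single bond and carrying the formal negative charge. And on the alkyne? C8 is the end carbon and bears one hydrogen, while C6 bears a phenyl ring with a fluorine meta to the triple bond. Which bonds are new on the product side? You find two: C9-C8 forms at the carbon with the hydrogen, and C3-C6 forms at the carbon with the phenyl ring. And which are gone? In the drawing no bond is lost outright: C9-N5 drops to a single bond, and C8-C6 drops to a double bond. What stands on the right, then? One neutral molecule, a five-membered ring of one nitrogen and four carbons, with a methyl group on the nitrogen and the fluorinated phenyl ring on one carbon of its double bond. The energies are electronic, in the gas phase; only the level of the energy changes: the geometries are those of B3LYP-D3(BJ)/def2-SVP; each reaction energy is taken between the separate, relaxed molecules of the two sides. For this step the calculation gives a reaction energy of -83.5 kcal/mol at M06-2X/def2-TZVP and of -87.9 kcal/mol at ωB97M-V/def2-TZVP; the shift is -4.4 kcal/mol. Among the 482 steps counted for this class, the shift has a median of -5.5 kcal/mol, eight of ten from -6.7 kcal/mol to -4.3 kcal/mol; this step, one of those counted, lies inside that span. For a further step of this class, take 5.5 kcal/mol off its reaction energy at M06-2X/def2-TZVP to estimate the one at ωB97M-V/def2-TZVP, with a margin of 1.2 kcal/mol, as far as that span reaches from the median; that margin is on the change of level alone. For this step the rule yields -83.5 kcal/mol less 5.5 kcal/mol, that is -89.0 kcal/mol, where ωB97M-V/def2-TZVP gives -87.9 kcal/mol, 1.1 kcal/mol away, inside the margin.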